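`C[SiH:4](C)[CH2:1][C:5](c1ccc(C#N)cc1)=[O:8]`

Si4-O8 has to form and Si4-C1 has to break, and both changes are read from the reaction as drawn: `C[SiH:4](C)[CH2:1][C:5](c1ccc(C#N)cc1)=[O:8]>>C[SiH:4](C)[O:8][C:5](c1ccc(C#N)cc1)=[CH2:1]`. As drawn, from left to right, this step is a 1,3-shift of a silyl group from carbon to oxygen.

The reactant is a ketone. Its carbonyl carbon, C5, is double-bonded to O8 and carries two further substituents: a para-cyanophenyl ring and the methylene carbon C1. C1 bears two hydrogens and the silicon atom Si4, and Si4 bears one hydrogen and two methyl groups besides. The cyano group stands on the ring carbon para to the one bonded to C5. The reacting atoms make up a chain of four, Si4, C1, C5 and O8, with silicon at one end and oxygen at the other.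

The product is a silyl enol ether. In it, O8 is bonded to Si4 and to C5, and C1 is a terminal methylene end, with its two hydrogens and a double bond to C5. Four bonds change between the two structures. Si4-O8 forms. Si4-C1 breaks. C1-C5 rises to a double bond, and C5-O8 drops to a single bond.

The silicon atom exchanges a carbon neighbour for an oxygen neighbour, and its two methyl groups and its hydrogen stay on it throughout. The dimethylsilyl group is the one unit that changes its place: it leaves C1 and arrives at O8. The para-cyanophenyl ring stands on C5 on both sides of the arrow, next to the reacting atoms in the ketone and in the enol ether alike. The two hydrogens on C1 also stay where they are drawn. Reactant and product are neutral isomers, made of the same atoms connected in a different order. A path followed down from the saddle point joins these two structures.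

Energies are electronic, at B3LYP-D3(BJ)/def2-SVP in the gas phase, counted from the minimum at the reactant end of the path; how far a bond has come means the share made of its change in Wiberg bond order between the path's two ends. 33.7 kcal/mol up to the saddle point, -6.5 kcal/mol from end to end of the path. At the saddle point Si4-O8 measures 1.97 Å (bond order 0.41) and Si4-C1 measures 2.29 Å (bond order 0.38). At the saddle point the two forming and breaking bonds have come 54% of their way on the mean; its class, 136 steps computed alike, has a median of 54%, with eight of ten from 52% to 55%: this step lies at that median. Cut in two at their median reaction energy, -7.9 kcal/mol, these steps stand so: the more downhill half has its saddle points at a median of 53%, the other half at 54%: within a point of each other: in this class the two halves do not part; this step is of the less downhill half. From class to class: of the 154 classes computed alike, the third whose median reaction energies are the most downhill (-108.0 kcal/mol to -35.0 kcal/mol) has its classes' saddle points at a median of 26%, the middle third 39%, the third at the uphill end (-10.0 kcal/mol to +38.3 kcal/mol) 51%; this step's class, at -7.9 kcal/mol, is of the last third; for related steps textbooks know this direction, the more downhill the earlier the saddle point, as the Hammond postulate. Eight of ten or more of the steps of this step's class keep within 2 points of its median; allow for as much on a next step of the class.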